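`N[CH2:9][NH:1][CH:8]=O`

A: Four atoms make the ring at the saddle point of this step: C9, H9, C8 and N1. The reactant is `N[CH2:9][NH:1][CH:8]=O`, and the step ends in two molecules, `[H]/N=C\N` and `C=O`.

B: Which bonds change in that ring?

A: H9 passes from C9 to C8. C8-H9 forms, C9-H9 breaks, N1-C8 breaks, and C9-N1 rises to a double bond.

B: Where do the structures come from?

A: The saddle point and the minima on both sides were optimised at B3LYP-D3(BJ)/def2-SVP. Each other level is a single point on those structures.

B: Then two questions are open. What does each other level do to the barrier, and how high is the barrier at each level?

A: The convention comes before any energy: energies are given in electronic energy at B3LYP-D3(BJ)/def2-SVP in the gas phase, unless something else is named, and a barrier is counted from the minimum at the reactant end of the path.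

B: Take the levels in the order of their names. Which one comes next to the geometry's own?

A: The one on the same basis set. Going from B3LYP-D3(BJ)/def2-SVP to B3LYP/def2-SVP//B3LYP-D3(BJ)/def2-SVP, in electronic energy in the gas phase, moves the barrier, counted from the minimum at the reactant end of the path, by 0.9 kcal/mol, which counts as about the same.

B: And the level with another functional and another basis set?

A: Going from B3LYP-D3(BJ)/def2-SVP to M06-2X/def2-TZVP//B3LYP-D3(BJ)/def2-SVP, in electronic energy in the gas phase, raises the barrier, counted from the minimum at the reactant end of the path, by 1.9 kcal/mol.

B: Those are shifts. Now the barriers themselves, for the step that makes C8-H9 and breaks N1-C8.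

A: Keeping the structures of the saddle point and of the minima on both sides as B3LYP-D3(BJ)/def2-SVP gave them, the barrier in electronic energy above the minimum at the reactant end of the path in the gas phase is 68.1 kcal/mol at B3LYP-D3(BJ)/def2-SVP, 69.0 kcal/mol at B3LYP/def2-SVP and 70.0 kcal/mol at M06-2X/def2-TZVP.

B: What separates the minima at the two ends of the path?

A: The geometry's own level comes with a 25.8 kcal/mol reaction energy in electronic energy between the minima at the two ends of the path at B3LYP-D3(BJ)/def2-SVP in the gas phase.

B: And on the same basis set?

A: There the calculation has a 25.5 kcal/mol reaction energy in electronic energy between the minima at the two ends of the path at B3LYP/def2-SVP//B3LYP-D3(BJ)/def2-SVP in the gas phase.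

B: The last level, then.

A: For that one the path carries a 26.3 kcal/mol reaction energy in electronic energy between the minima at the two ends of the path at M06-2X/def2-TZVP//B3LYP-D3(BJ)/def2-SVP in the gas phase.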